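I start with the two molecules as drawn. The first is `CO[c:7]1[cH:1][cH:9]o[cH:2]1`, a five-membered ring with one ring oxygen. C7 carries a methoxy group. C2 and C9 are the two ring carbons bonded to the ring oxygen, and each bears a hydrogen. C1 sits between C7 and C9 and also bears a hydrogen. The second molecule is `C[N:3]=[O:8]`. N3 carries a methyl group and is doubly bonded to O8.

Now the product, `CO[C:7]1=[CH:1][C@H:9]2O[C@@H:2]1[N:3](C)[O:8]2`. I read off what must happen. C2-N3 forms. C9-O8 forms. Two bonds form, and as drawn nothing breaks. C2-C7 drops to a single bond. C1-C9 drops to a single bond. C7-C1 rises to a double bond. N3-O8 drops to a single bond. C2 is the ring carbon next to C7, the one with the methoxy group, and it ends up on nitrogen. C9 ends up on oxygen. The ring oxygen stays as a bridge between C2 and C9.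

At the saddle point the reacting atoms form a ring of six atoms: C2, C7, C1, C9, O8, N3. The approach is endo.

I fix the convention before any energy: the level is B3LYP-D3(BJ)/def2-SVP in the gas phase and the energies are given in electronic energy, unless something else is named; a barrier is counted from the separated molecules. That is also where the saddle point and the minima on both sides were optimised. Every other level is a single point on those structures.

How high is the barrier at the geometry's own level? What does each of the other levels give for the same saddle point? What is the part of the dispersion term? How do the reaction energies come out?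

I take the barriers in one go: keeping the structures of the saddle point and of the minima on both sides as B3LYP-D3(BJ)/def2-SVP gave them, the barrier in electronic energy above the separated molecules in the gas phase is 9.8 kcal/mol at B3LYP-D3(BJ)/def2-SVP, 16.3 kcal/mol at B3LYP/def2-SVP, 15.8 kcal/mol at M06-2X/def2-TZVP, 6.9 kcal/mol at PBE0-D3(BJ)/def2-SVP and 15.7 kcal/mol at ωB97M-V/def2-TZVP.

Next the reaction energies, beginning with the geometry's own level, where I find a -9.1 kcal/mol reaction energy in electronic energy between the separate, relaxed molecules of the two sides at B3LYP-D3(BJ)/def2-SVP in the gas phase. With the dispersion term left out, I get a -4.0 kcal/mol reaction energy in electronic energy between the separate, relaxed molecules of the two sides at B3LYP/def2-SVP//B3LYP-D3(BJ)/def2-SVP in the gas phase. The next level yields a -12.1 kcal/mol reaction energy in electronic energy between the separate, relaxed molecules of the two sides at M06-2X/def2-TZVP//B3LYP-D3(BJ)/def2-SVP in the gas phase. Then comes a -15.9 kcal/mol reaction energy in electronic energy between the separate, relaxed molecules of the two sides at PBE0-D3(BJ)/def2-SVP//B3LYP-D3(BJ)/def2-SVP in the gas phase. The remaining level has a -12.7 kcal/mol reaction energy in electronic energy between the separate, relaxed molecules of the two sides at ωB97M-V/def2-TZVP//B3LYP-D3(BJ)/def2-SVP in the gas phase.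

Now the shifts of the barrier, in the same order. On the dispersion term: at B3LYP-D3(BJ)/def2-SVP, in electronic energy, the D3(BJ) dispersion term lowers the barrier, counted from the separated molecules, by 6.5 kcal/mol. Then, set against B3LYP-D3(BJ)/def2-SVP, M06-2X/def2-TZVP//B3LYP-D3(BJ)/def2-SVP raises the barrier, counted from the separated molecules, by 6.0 kcal/mol, both in electronic energy in the gas phase. Next, set against B3LYP-D3(BJ)/def2-SVP, PBE0-D3(BJ)/def2-SVP//B3LYP-D3(BJ)/def2-SVP lowers the barrier, counted from the separated molecules, by 2.9 kcal/mol, both in electronic energy in the gas phase. And to close the list, set against B3LYP-D3(BJ)/def2-SVP, ωB97M-V/def2-TZVP//B3LYP-D3(BJ)/def2-SVP raises the barrier, counted from the separated molecules, by 5.9 kcal/mol, both in electronic energy in the gas phase.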